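Read the structures as drawn: `C=CC[N+:4](=[CH2:7])[O-:3].COB(OC)[CH:8]=[CH2:9]>>C=CC[N:4]1[CH2:7][CH2:9][C@H:8](B(OC)OC)[O:3]1`. On the left, N4 carries an allyl group and a formal positive charge, and it is double-bonded to the methylene carbon C7. Its other neighbour, O3, carries a formal negative charge. In the second molecule the dimethoxyboryl group sits on C8, and C8 is double-bonded to C9, a terminal methylene carbon with no substituent.

On the right, C7-C9 and O3-C8 are the two bonds that form. C7-N4 drops to a single bond, and C9-C8 drops to a single bond. The five atoms N4, C7, C9, C8 and O3 now make up a ring, with the dimethoxyboryl group on C8, next to O3, and the allyl group on N4. The formal charges of the left-hand side are gone. The allyl group's own double bond carries no label and stands the same on both sides.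

The step drawn here, read from left to right, is a 1,3-dipolar cycloaddition of a nitrone to an alkene.

Energies and bond orders come in from here on. What follows is electronic energy at B3LYP-D3(BJ)/def2-SVP in the gas phase, with each barrier counted from the complex of the two partners, wherever nothing else is named. Bond orders are Wiberg bond orders in the IAO basis and charges are IAO charges.

At the transition state the reacting atoms form a ring of five atoms, and the path taken here is the exo one, with the dimethoxyboryl group as the reference group. Where on the path does this transition state lie? 43% of the stretch of the path in which the bonds change lies before the transition state. The two forming bonds have made 38% of their change in bond order at the transition state, on average: by that measure (under 40% early, over 60% late) it is early; where it lies on the way, in per cent of the stretch, is another measure.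

The atoms to look at there are C7 and C9 on one side, O3 and C8 on the other. How far apart does each pair stand at the transition state? The point at 43% of the stretch of the path in which the bonds change has an electronic energy at B3LYP-D3(BJ)/def2-SVP in the gas phase of 10.7 kcal/mol above the complex of the two partners, with 2.05 Å for C7-C9 (bond order 0.47), 2.28 Å for O3-C8 (0.29).

How high is the barrier? The climb comes out as a barrier that comes to 10.7 kcal/mol above the complex of the two partners, in electronic energy at B3LYP-D3(BJ)/def2-SVP in the gas phase, and beside it stands a barrier that comes to 14.1 kcal/mol above the complex of the two partners, in electronic energy at ωB97M-V/def2-TZVP//B3LYP-D3(BJ)/def2-SVP in the gas phase.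

Beyond the transition state, C7-C9 and O3-C8 remain the bonds to watch. What lengths and bond orders do they have where the energy has passed beneath the complex of the two partners? The point at 76% of the stretch of the path in which the bonds change has an electronic energy at B3LYP-D3(BJ)/def2-SVP in the gas phase of 1.9 kcal/mol below the complex of the two partners, with 1.60 Å for C7-C9 (bond order 0.90), 1.96 Å for O3-C8 (0.62). The path goes on beyond the point at 76% of that stretch: the energy there is still 17.3 kcal/mol above the minimum at the product end of the path. The calculation gives a reaction energy of -19.2 kcal/mol between the minima at the two ends of the path, in electronic energy at B3LYP-D3(BJ)/def2-SVP in the gas phase.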